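The exam question asks us to follow `CCC[N:7](C)C.N#C[CH2:1][Br:5]>>CCC[N+:7](C)(C)[CH2:1]C#N.[Br-:5]` along its path and to state how high the barrier stands and where the transition state lies.

The bond N7-C1 has to form and the bond C1-Br5 has to break. The amine `CCC[N:7](C)C` brings N7, which carries three carbon groups: one propyl group and two methyl groups. The other reactant, `N#C[CH2:1][Br:5]`, brings C1, a methylene carbon that carries two hydrogens, the cyano group and Br5. In `CCC[N+:7](C)(C)[CH2:1]C#N`, N7 carries four carbon groups and a formal positive charge, and C1 stands between N7 and the cyano group. Br5 ends as `[Br-:5]`, with a formal negative charge. Both reactants are neutral as drawn, and the two products carry opposite formal charges. These two bonds are the only ones that differ between the two sides of the drawing; the propyl group, the two methyl groups and the cyano group stand unchanged. C1 is the one atom that takes part in both changing bonds. It keeps its two hydrogens and has four neighbours on each side of the drawing, with Br5 as the fourth on the left and N7 as the fourth on the right.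

The step drawn here, read from left to right, is a Menshutkin reaction (an amine with an alkyl halide).

What remains open is the energy along the path and the state of the two bonds on it. The level is B3LYP-D3(BJ)/ma-def2-SVP (with p functions on hydrogen) in a conductor-like polarizable continuum model of acetonitrile and the energies are given in electronic energy, unless something else is named; a barrier is counted from the complex of the two partners; the geometries were optimised in that medium too. By bond order is meant the Wiberg bond order in the IAO basis, by charge the IAO charge.

Which lengths and bond orders do N7-C1 and C1-Br5 show on the reactant side of the transition state? At 26% of the stretch of the path in which the bonds change the electronic energy at B3LYP-D3(BJ)/ma-def2-SVP (with p functions on hydrogen) in a conductor-like polarizable continuum model of acetonitrile is 5.7 kcal/mol above the complex of the two partners, with N7-C1 at 2.38 Å (bond order 0.19), C1-Br5 at 2.27 Å (0.66).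

Where does the transition state lie? The transition state lies at 37% of the stretch of the path in which the bonds change. Judged by how far the bond changes have come, the transition state is early.

How high is the barrier? The calculation finds a barrier in electronic energy above the complex of the two partners at B3LYP-D3(BJ)/ma-def2-SVP (with p functions on hydrogen) in a conductor-like polarizable continuum model of acetonitrile that comes to 6.7 kcal/mol. Beside it stands a barrier in electronic energy above the complex of the two partners at ωB97M-V/def2-TZVP//B3LYP-D3(BJ)/ma-def2-SVP (with p functions on hydrogen) in a conductor-like polarizable continuum model of acetonitrile that comes to 13.3 kcal/mol. The path has a single stage.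

Now look again at N7-C1 and C1-Br5, on the product side of the transition state. At 49% of the stretch of the path in which the bonds change the electronic energy at B3LYP-D3(BJ)/ma-def2-SVP (with p functions on hydrogen) in a conductor-like polarizable continuum model of acetonitrile is 5.5 kcal/mol above the complex of the two partners, with N7-C1 at 2.14 Å (bond order 0.41), C1-Br5 at 2.49 Å (0.40).

The point at 49% of that stretch is not the path's end: its energy stands 32.3 kcal/mol above the minimum at the product end of the path. The calculation gives a reaction energy of -26.8 kcal/mol in electronic energy between the minima at the two ends of the path at B3LYP-D3(BJ)/ma-def2-SVP (with p functions on hydrogen) in a conductor-like polarizable continuum model of acetonitrile.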